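Student: Two ketenes meet in this step; what sits at the reacting atoms, and what do they make?

Tutor: Begin with the groups at the reacting atoms in `CC=[C:4]=[O:1].C[C:2](Cl)=[C:6]=O>>C/C=[C:4]1/[O:1][C:6](=O)[C@:2]1(C)Cl`. The step drawn here, read from left to right, is a [2+2] cycloaddition of two ketenes to a 4-alkylidene beta-lactone (the diketene type). In `CC=[C:4]=[O:1]`, C4 is the central ketene carbon, double-bonded to O1, and its other neighbour is a carbon bearing a methyl group and a hydrogen. In `C[C:2](Cl)=[C:6]=O`, C2 carries a methyl group and a chlorine atom and is double-bonded to C6, the central ketene carbon of this partner, which has an unlabelled carbonyl oxygen. The product is `C/C=[C:4]1/[O:1][C:6](=O)[C@:2]1(C)Cl`. C2-C4 forms, C6-O1 forms, C2-C6 drops to a single bond, and C4-O1 drops to a single bond. The ring of this product has four members, in the order C2, C4, O1, C6. C2 is drawn as a stereocentre, and C4 has its double bond outside the ring.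

Each reaction energy is taken between the separate, relaxed molecules of the two sides; both levels are run on one set of geometries, from B3LYP-D3(BJ)/def2-SVP; the energies are electronic, in the gas phase. For this step the calculation gives a reaction energy of -34.3 kcal/mol at M06-2X/def2-TZVP and of -36.3 kcal/mol at ωB97M-V/def2-TZVP: the reaction energy shifts by -2.0 kcal/mol. Within the class, over 134 counted steps, the shift has its median at -1.9 kcal/mol; -2.5 kcal/mol to -1.3 kcal/mol holds eight of ten; this step, one of those counted, lies inside that span. For a further step in this class, take 1.9 kcal/mol off the value at M06-2X/def2-TZVP, and the result estimates its reaction energy at ωB97M-V/def2-TZVP, allowing 0.6 kcal/mol, that span's farthest reach from its median; the margin is on the shift between the two levels alone, not on how accurate either level is. Worked on this step, -34.3 kcal/mol less 1.9 kcal/mol makes -36.2 kcal/mol; at ωB97M-V/def2-TZVP the calculation gives -36.3 kcal/mol, a gap of 0.1 kcal/mol, inside the margin.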